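`C[c:7]1[n:2][nH:8][n:5][cH:3]1`

Let us start with the bonds. C7-C3 breaks and N2-N8 breaks, and those two cuts are what it takes to divide the ring of `C[c:7]1[n:2][nH:8][n:5][cH:3]1` into two fragments. The ring as drawn has five members: C7, which carries the methyl group, then N2, N8 with its hydrogen, N5 and C3. Cutting on either side of the N8-N5-C3 unit leaves C7 and N2 as one fragment and those three atoms as the other.

What do the fragments look like? C7 and N2 leave joined to each other, with the methyl group still on C7, as `C[C:7]#[N:2]`. In that product C7-N2 is drawn as a triple bond. The other three atoms leave as `[N+:5](#[CH:3])[NH-:8]`, where N5 carries a formal positive charge, N8 a formal negative one, and N5-C3 is drawn as a triple bond. So we write the whole step as `C[c:7]1[n:2][nH:8][n:5][cH:3]1>>C[C:7]#[N:2].[N+:5](#[CH:3])[NH-:8]`. At the saddle point the reacting atoms form a ring of five atoms.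

Now we need energies, and here we have to be careful about what kind of number we are writing on the board. We fix our convention once: energies are given in electronic energy at B3LYP-D3(BJ)/def2-SVP in the gas phase, unless something else is named, and a barrier is counted from the minimum at the reactant end of the path. The saddle point and the minima on both sides of it were optimised at B3LYP-D3(BJ)/def2-SVP, and every other level we quote is a single point on those geometries.

That leaves us with questions. What does the dispersion term do to this barrier? What happens to the number when we take the same structures to the other levels? And how high is the barrier in each case?

We take the dispersion term by itself to begin with: at B3LYP-D3(BJ)/def2-SVP, in electronic energy, the D3(BJ) dispersion term moves the barrier, counted from the minimum at the reactant end of the path, by 0.3 kcal/mol, which counts as about the same.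

Then we leave the level of the geometries. For the next level on our board, going from B3LYP-D3(BJ)/def2-SVP to M06-2X/def2-TZVP//B3LYP-D3(BJ)/def2-SVP, in electronic energy in the gas phase, raises the barrier, counted from the minimum at the reactant end of the path, by 3.6 kcal/mol.

For the remaining one, going from B3LYP-D3(BJ)/def2-SVP to ωB97M-V/def2-TZVP//B3LYP-D3(BJ)/def2-SVP, in electronic energy in the gas phase, raises the barrier, counted from the minimum at the reactant end of the path, by 5.2 kcal/mol.

With the shifts written down, we can put the barriers themselves next to the step, in the same order of levels: on the geometries optimised at B3LYP-D3(BJ)/def2-SVP, the saddle point's and those of the minima on both sides, the barrier in electronic energy above the minimum at the reactant end of the path in the gas phase comes to 79.6 kcal/mol at B3LYP-D3(BJ)/def2-SVP, 79.9 kcal/mol at B3LYP/def2-SVP, 83.2 kcal/mol at M06-2X/def2-TZVP and 84.8 kcal/mol at ωB97M-V/def2-TZVP.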